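What bonds change when this methyl ketene meets a methylcyclopropene, and how high is the barrier?

Good question, and the drawing answers the opening part of it. Here is the reaction as drawn: `C[CH:2]=[C:9]=O.C[C:7]1=[CH:8]C1>>C[C@H:2]1[C:9](=O)[C@H:8]2C[C@@:7]12C`. Take the groups on the reacting atoms one at a time. In the ketene, C2 carries a methyl group and one hydrogen, and it is double-bonded to C9. C9 carries no hydrogen at all: its other double bond goes to the oxygen. In the partner, C7 carries a methyl group, C8 carries one hydrogen, and a double bond joins the two. That double bond belongs to a three-membered ring, closed by a methylene group bonded to both C7 and C8.

Now trace the same atoms through the product. C2 still has its methyl group and its hydrogen, and it is now bonded to C7. C9 is now bonded to C8, and it keeps its oxygen as a ketone group. Walk around from C2 to C9, on to C8, on to C7 and back to C2: that path is a four-membered ring. The methylene group still bridges C7 and C8, so the product holds a three-membered ring as well, and the two rings share the bond between C7 and C8.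

Count the changes. Two bonds form, and each joins one partner to the other: C2-C7 forms and C9-C8 forms. Nothing is cut outright: C2-C9 drops to a single bond, and C8-C7 drops to a single bond. The two methyl groups now stand on neighbouring ring carbons, and the ketone carbon stands between C2 and C8.

The drawing gives the connections; the height of the barrier takes a calculation.

No structure was relaxed in a solvent: each number there rests on single points at the gas-phase geometries and is set against the gas phase; energies are electronic, at B3LYP-D3(BJ)/def2-SVP, the barrier counted from the complex of the two partners; 0.5 kcal/mol or less counts as about the same. The calculation finds a barrier of 14.6 kcal/mol in the gas phase. For acetonitrile, the conductor-like model lowers the barrier by 3.8 kcal/mol; SMD lowers it by 3.8 kcal/mol. For toluene, the conductor-like model lowers the barrier by 2.0 kcal/mol; SMD lowers it by 1.9 kcal/mol. Of the two solvents in the conductor-like model, acetonitrile gives the lower barrier, by 1.8 kcal/mol. Charges are IAO charges. The labelled atoms are C2 and C9 of the ketene and C7 and C8 of the three-membered ring, and at them C2-C7 forms, C9-C8 forms, C2-C9 drops to a single bond and C8-C7 drops to a single bond. Signs aside, the labelled atoms bear 0.13 e less charge at the transition state than at the reactant end of the path. In every 100 steps computed alike whose labelled atoms bear over 0.10 e less charge, signs aside, at the transition state, acetonitrile in the conductor-like model lowers the barrier in 31, raises it in 33 and leaves it about the same in 36: this step belongs to the 31 with the lower barrier; in SMD acetonitrile lowers this step's barrier.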